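`FC(F)(F)[C:9]#[N+:4][S-:1].C1CC[C:6](=[O:3])C1`

A trifluoromethyl group sits on C9 of the nitrile sulfide `FC(F)(F)[C:9]#[N+:4][S-:1]`; next to C9 stands N4 with the formal positive charge, and S1 at the end of the chain bears the formal negative charge. The partner is the ketone cyclopentanone, `C1CC[C:6](=[O:3])C1`, whose carbonyl carbon C6 lies in a five-membered carbon ring with a methylene group on each side, and whose carbonyl oxygen is O3. The product as drawn is `FC(F)(F)[C:9]1=[N:4][S:1][O:3][C:6]12CCCC2`. The step drawn here, read from left to right, is a 1,3-dipolar cycloaddition of a nitrile sulfide to a carbonyl group. This way round is one of two ways in which these two partners could add; calculation alone does not settle which way such partners take in an experiment. Two bonds form: C9-C6 joins the carbon bearing the trifluoromethyl group to the carbonyl carbon, and S1-O3 joins the sulfur to the carbonyl oxygen. C6-O3 drops to a single bond. C9-N4, drawn as a triple bond in the nitrile sulfide, is drawn as a double bond in the product, and neither N4 nor S1 carries a formal charge there. The atoms C9, N4, S1, O3 and C6 make up a new five-membered ring, and C6 is now a spiro centre shared with the carbon ring of the ketone. Nothing was optimised in a solvent model: the gas-phase geometries are kept, and the energy in such a model is computed on them as they are; one level serves throughout, B3LYP-D3(BJ)/def2-SVP, and the energies are electronic; the zero of every barrier is the separated molecules. For this step a barrier of 14.6 kcal/mol in the gas phase stands beside one of 16.3 kcal/mol in a conductor-like polarizable continuum model of toluene; that makes a shift of +1.7 kcal/mol. With 52 steps of this class counted, eight of ten shifts lie from +1.2 kcal/mol to +2.7 kcal/mol, around a median of +1.9 kcal/mol; this step, itself not counted, lies within that span; most steps that come with a remark of their own, like the one given above, were kept out of such counts. As for a further step of this class, its barrier in the gas phase plus 1.9 kcal/mol stands for the one in the conductor-like model of toluene, the margin being 0.8 kcal/mol, the span's greatest distance from the median; the margin tells how well the one medium's barrier can stand in for the other's, nothing on the continuum model's accuracy. On the present step 14.6 kcal/mol plus 1.9 kcal/mol comes out at 16.5 kcal/mol; in the conductor-like model of toluene the calculation finds 16.3 kcal/mol; the two lie 0.2 kcal/mol apart, inside the margin; with nothing added the gap would be 1.7 kcal/mol.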